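Let us start with what the drawing gives us. We have two dienes, `[CH2:6]=[CH:4]/[CH:5]=[CH:1]/C` and `[CH2:6]=[CH:4]/[CH:5]=[CH:1]/C(F)(F)F`, and each meets the same dienophile, `N#C/[CH:3]=[CH:8]/Cl`, which carries a cyano group on C3 and a chlorine on C8. The one thing we change is the group on C1: methyl in one member, trifluoromethyl in the other. Two new bonds form, C6-C3 and C1-C8. So the varied group stands directly on a reacting atom, and the bond that atom gains closes onto the chlorine-bearing carbon.

The forecaster reasoned that the dienophile would be strongly electron-poor and that the diene would donate into it. It expected the methyl group to act as a mild donor that would raise the diene's highest occupied orbital. It expected the trifluoromethyl group to act as a strong inductive acceptor that would lower that orbital and weaken the interaction. The forecaster concluded that the methyl member would have the lower barrier, and it guessed a size for the gap.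

Energies are given in electronic energy at ωB97M-V/def2-TZVP//B3LYP-D3(BJ)/def2-SVP in the gas phase, unless something else is named, and a barrier is counted from the separated molecules. The blind forecast that the methyl member would have the lower barrier holds: the barrier in electronic energy above the separated molecules at ωB97M-V/def2-TZVP//B3LYP-D3(BJ)/def2-SVP in the gas phase for the trifluoromethyl member, 20.7 kcal/mol, is higher than that for the methyl member, 19.4 kcal/mol. Now the size of the gap. The blind forecast of 3.0 kcal/mol for the gap by which the methyl member would lie below the other, both barriers taken in electronic energy above the separated molecules at ωB97M-V/def2-TZVP//B3LYP-D3(BJ)/def2-SVP in the gas phase, came out 1.7 kcal/mol too large, which counts as a hit. Going from the methyl member to the trifluoromethyl member, the barrier in electronic energy above the separated molecules at ωB97M-V/def2-TZVP//B3LYP-D3(BJ)/def2-SVP in the gas phase of the trifluoromethyl member lies 1.3 kcal/mol above that of the methyl member.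

Now we look inside each transition state. Each member has an exo transition state with a ring of six reacting atoms. By bond order is meant the Wiberg bond order in the IAO basis, by charge the IAO charge, at B3LYP-D3(BJ)/def2-SVP. We begin at C1, the atom that carries the change. The charge on C1 at the transition state of the methyl member, -0.09 e, is more positive than that at the transition state of the trifluoromethyl member, -0.18 e. Next we widen the view to the rest of the reacting atoms. The two members are about the same in the mean share of their change in bond order that the two forming bonds have made, the charge on C6, the charge on C3, the charge on C8 and the synchronicity, all at the transition state. As for where the saddle point falls on the path, the transition state is early in both members.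

Where does each step end? Closing the ring, the calculation gives a reaction energy of -47.8 kcal/mol in electronic energy between the separate, relaxed molecules of the two sides at ωB97M-V/def2-TZVP//B3LYP-D3(BJ)/def2-SVP in the gas phase for the methyl member. Beside it stands a reaction energy of -46.8 kcal/mol in electronic energy between the separate, relaxed molecules of the two sides at ωB97M-V/def2-TZVP//B3LYP-D3(BJ)/def2-SVP in the gas phase for the trifluoromethyl member.

One more look at the two barriers. The barrier in electronic energy above the separated molecules at B3LYP-D3(BJ)/def2-SVP in the gas phase for the methyl member, 13.4 kcal/mol, and that for the trifluoromethyl member, 13.9 kcal/mol, are about the same.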